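`C1NCCN(c2cc(-c3n4[c:8](c(ncn4)[NH2:2])[c:9]([cH:3]3)-[c:1]3[cH:5]cn[n:7]3[CH:10]3CCOCC3)ccc2)C1`

We begin with the rings and how they are joined: a five-membered ring fused to a six-membered ring through a bridgehead nitrogen, bonded at C9 to C1 of a pyrazole, in molecule A, `C1NCCN(c2cc(-c3n4[c:8](c(ncn4)[NH2:2])[c:9]([cH:3]3)-[c:1]3[cH:5]cn[n:7]3[CH:10]3CCOCC3)ccc2)C1`. An amino group hangs from the six-membered ring, a phenyl ring carrying a piperazine hangs from the five-membered ring, and an oxygen-containing six-membered ring sits on N7. Beside it we draw molecule B, `c1nc(NS(c2cc3cc[cH:13][c:15]([c:14]3[cH:12]c2)-[c:17]2[cH:11]cc(C(F)(F)F)c[c:18]2C2=CCNCC2)(=O)=O)ccn1`, where a naphthalene is bonded at C15 to C17 of a benzene ring. That benzene ring carries a trifluoromethyl group and a six-membered nitrogen ring with one alkene, while the other ring of the naphthalene carries a sulfonamide whose nitrogen bears a pyrimidine.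

In each the step is a rotation around the bond between two aromatic rings, through the plane. Both axes link a fused ring system to a single ring, and both single rings hold a six-membered ring beside the axis. At the axis itself they part ways: molecule A pairs five-membered rings, and molecule B pairs six-membered rings. OrbMol v2 (a neural network potential) produced coordinates and energies.

We take molecule A first. Of the four atoms beside the axis of molecule A, C8 belongs to a fused ring, C3 bears a hydrogen, N7 bears a branched alkyl carbon and C5 bears a hydrogen. Which atoms meet as the rings pass? At the saddle point N7 of molecule A faces C3 and C5 faces C8. The twist about C1-C9 of molecule A is about 75° in the first minimum, 19° in the transition structure and about 65° in the second minimum. At the transition state the torsion N7-C1-C9-C8 of molecule A comes to 158°. In the first minimum the angle N7-C1-C9 of molecule A is 123°, at the saddle point 124°, in the second minimum 123°. At the saddle point C1-C9 of molecule A comes to 1.48 Å; it is 1.47 Å in the first minimum and 1.47 Å in the second minimum. Now we mark the hydrogens: H10 sits on the ring carbon bonded to N7, and H2 sits on the amino group. On the edge where N7 of molecule A faces C3, the closest contact at the transition state is H10···H3 at 1.82 Å. Where C5 of molecule A passes C8, H5···H2 closes to 1.78 Å in the transition state. Counting starts at the starting form, in gas-phase electronic energy. We write on the board a climb of 14.0 kcal/mol to the saddle point for molecule A. A single starting conformer stands behind each barrier. The end of molecule A lies at 0.5 kcal/mol against the start, which counts as level.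

We turn to molecule B and walk the same path. Around C15-C17 of molecule B, C18 bears an alkene or imine carbon, C11 bears a hydrogen, C14 belongs to a fused ring and C13 bears a hydrogen. Going through the plane brings C14 of molecule B past C11 and C13 past C18. The twist of one ring against the other of molecule B moves from about 60° through 9° in the transition structure to about 65°. Here H12 sits on the naphthalene carbon bonded to C14, and H11 sits on C11. On the edge where C14 of molecule B faces C11, the closest contact at the saddle point is H12···H11 at 1.68 Å. The board now gains a saddle point 24.3 kcal/mol above the start for molecule B. The step of molecule B ends 3.3 kcal/mol above its start. The potential approximates ωB97M-V/def2-TZVPD.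

We set the two climbs side by side. Molecule A passes over a barrier 10.3 kcal/mol lower than that of molecule B. Away from the axes, we still see the piperazine on one drawing and the sulfonamide on the other. The molecules differ in more than the groups next to the axis. One last note stays on the board for us. Each molecule has a single located transition state here, and others may exist.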